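The step as drawn is `[CH3:5][OH:3].C/[CH:4]=[N:6]/C>>[CH2:5]=[O:3].C[CH2:4][NH:6]C`. On the left, C5 carries O3 and three hydrogens, H5 among them, and O3 carries H3. C4 carries a methyl group and one hydrogen and is double-bonded to N6, which carries a methyl group.

Two bonds to hydrogen must break: H5-C5 and O3-H3. Two new bonds to hydrogen form: H5-C4 and H3-N6. C5-O3 rises to a double bond, and C4-N6 drops to a single bond. As drawn, from left to right, this step is an uncatalysed transfer of two hydrogens from an alcohol to an imine.

How high does the saddle point of this step lie above the two separated molecules? And how far does that height move when the kind of energy changes, when the level of theory changes, and when a solvent surrounds the molecules?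

The height needs a convention. The level is ωB97M-V/def2-TZVP//B3LYP-D3(BJ)/def2-SVP in the gas phase and the energies are given in electronic energy, unless something else is named; a barrier is counted from the separated molecules. The calculation finds for this step a barrier in electronic energy above the separated molecules at ωB97M-V/def2-TZVP//B3LYP-D3(BJ)/def2-SVP in the gas phase that comes to 30.3 kcal/mol.

What becomes of that number from one kind of energy to the next? Counting zero-point energy, the step has a barrier in electronic energy with zero-point energy above the separated molecules at ωB97M-V/def2-TZVP//B3LYP-D3(BJ)/def2-SVP in the gas phase that comes to 29.3 kcal/mol. The enthalpy of activation is the enthalpy of the saddle point minus the enthalpy of the separated reactants. The computed step carries a barrier in enthalpy above the separated molecules at ωB97M-V/def2-TZVP//B3LYP-D3(BJ)/def2-SVP in the gas phase that comes to 28.1 kcal/mol. In free energy, the step carries a barrier in free energy (harmonic, 1 atm) above the separated molecules at ωB97M-V/def2-TZVP//B3LYP-D3(BJ)/def2-SVP in the gas phase that comes to 40.8 kcal/mol. The treatment of the low modes enters next, and the step then has a barrier in free energy (low modes after Grimme, 1 atm) above the separated molecules at ωB97M-V/def2-TZVP//B3LYP-D3(BJ)/def2-SVP in the gas phase that comes to 40.9 kcal/mol. The standard state is the remaining choice, and its change gives a barrier in free energy (harmonic, 1 M) above the separated molecules at ωB97M-V/def2-TZVP//B3LYP-D3(BJ)/def2-SVP in the gas phase that comes to 39.0 kcal/mol. With both choices made, the step has a barrier in free energy (low modes after Grimme, 1 M) above the separated molecules at ωB97M-V/def2-TZVP//B3LYP-D3(BJ)/def2-SVP in the gas phase that comes to 39.1 kcal/mol.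

What happens when the structures stay and the method of the energy changes? Keeping the structures of the saddle point and of the minima on both sides as B3LYP-D3(BJ)/def2-SVP gave them, the barrier in electronic energy above the separated molecules in the gas phase is 19.9 kcal/mol at B3LYP-D3(BJ)/def2-SVP, 27.4 kcal/mol at B3LYP/6-31G(d), 27.6 kcal/mol at M06-2X/6-31G(d), 28.4 kcal/mol at ωB97X-D/def2-TZVP and 30.3 kcal/mol at ωB97M-V/def2-TZVP.

How far does each level stand from the one that produced the geometries? Set against B3LYP-D3(BJ)/def2-SVP, B3LYP/6-31G(d)//B3LYP-D3(BJ)/def2-SVP raises the barrier, counted from the separated molecules, by 7.5 kcal/mol, both in electronic energy in the gas phase. Set against B3LYP-D3(BJ)/def2-SVP, M06-2X/6-31G(d)//B3LYP-D3(BJ)/def2-SVP raises the barrier, counted from the separated molecules, by 7.7 kcal/mol, both in electronic energy in the gas phase. Set against B3LYP-D3(BJ)/def2-SVP, ωB97X-D/def2-TZVP//B3LYP-D3(BJ)/def2-SVP raises the barrier, counted from the separated molecules, by 8.5 kcal/mol, both in electronic energy in the gas phase.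

What does a surrounding solvent do to the barrier? Two solvents enter here, each in two continuum models. For the first solvent, going from the gas phase to a conductor-like polarizable continuum model of acetonitrile at B3LYP-D3(BJ)/def2-SVP, in electronic energy, moves the barrier, counted from the separated molecules, by 0.9 kcal/mol, which counts as about the same, and going from the gas phase to the SMD (solvation model based on density) continuum model of acetonitrile at B3LYP-D3(BJ)/def2-SVP, in electronic energy, moves the barrier, counted from the separated molecules, by 0.3 kcal/mol, which counts as about the same. For the second solvent, going from the gas phase to a conductor-like polarizable continuum model of toluene at B3LYP-D3(BJ)/def2-SVP, in electronic energy, moves the barrier, counted from the separated molecules, by 0.6 kcal/mol, which counts as about the same, and going from the gas phase to the SMD (solvation model based on density) continuum model of toluene at B3LYP-D3(BJ)/def2-SVP, in electronic energy, moves the barrier, counted from the separated molecules, by 0.1 kcal/mol, which counts as about the same.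

Where does the step lead, once the saddle point is passed? The step shows a reaction energy in electronic energy between the minima at the two ends of the path at B3LYP-D3(BJ)/def2-SVP in the gas phase that comes to 8.0 kcal/mol. The step has a reaction energy in electronic energy between the minima at the two ends of the path at ωB97M-V/def2-TZVP//B3LYP-D3(BJ)/def2-SVP in the gas phase that comes to 7.1 kcal/mol.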